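`CC(=O)[C@@H:4]([CH2:6]c1ccccc1)[O:5][CH:3]=[O:8]`

Which of H6-O8, H6-C6 and C4-O5 have to be made and which have to be broken in `CC(=O)[C@@H:4]([CH2:6]c1ccccc1)[O:5][CH:3]=[O:8]>>CC(=O)/[CH:4]=[CH:6]\c1ccccc1.[O:5]=[CH:3][OH:8]`?

As drawn, from left to right, this step is an ester pyrolysis (syn elimination of an acid from a carboxylic or carbonic ester). H6-O8 is the new bond on the product side, and H6-C6 and C4-O5 are gone. H6 passes from C6 to O8.

What is the molecule on the left? `CC(=O)[C@@H:4]([CH2:6]c1ccccc1)[O:5][CH:3]=[O:8]` is a formate ester. O5 joins C4 to the formyl carbon C3, which carries one hydrogen and the carbonyl oxygen O8. C4 bears an acetyl group and one hydrogen. C6, the methylene carbon bonded to C4, bears a phenyl group, and H6 is one of its two hydrogens.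

What stands on the right? There are two separate molecules. `CC(=O)/[CH:4]=[CH:6]\c1ccccc1` is an enone with its double bond between C4 and C6, and as drawn the acetyl group on C4 and the phenyl group on C6 lie on the same side of that bond. `[O:5]=[CH:3][OH:8]` is formic acid, with O5 as its carbonyl oxygen and O8 as its hydroxyl oxygen, and the former H6 sits on O8.

What becomes of the bonds among the heavier atoms? C6-C4 rises to a double bond. O5-C3 rises to a double bond. C3-O8 drops to a single bond.

All energies are electronic energies in the gas phase; reaction energies are differences between the separate, relaxed molecules of the two sides; the geometries come from B3LYP-D3(BJ)/def2-SVP and stay the same at both levels. For this step the calculation gives a reaction energy of 10.9 kcal/mol at B3LYP/def2-SVP and of 17.3 kcal/mol at B3LYP-D3(BJ)/def2-SVP; that is a shift of +6.4 kcal/mol. Within the class, over 220 counted steps, the shift has a median of +4.8 kcal/mol, eight of ten from +3.9 kcal/mol to +6.5 kcal/mol; this step is among those counted and lies inside that span. With a further step of this class in hand, the reaction energy at B3LYP-D3(BJ)/def2-SVP is estimated as the one at B3LYP/def2-SVP plus 4.8 kcal/mol, allowing 1.7 kcal/mol (how far the span above reaches from its median); that margin is on the change of level alone. For this step the rule yields 10.9 kcal/mol plus 4.8 kcal/mol, that is 15.7 kcal/mol, against 17.3 kcal/mol at B3LYP-D3(BJ)/def2-SVP, 1.6 kcal/mol away, inside the margin.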